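`CC(=O)[C:8]1=[CH:4][C@H:7](C)[C:5](=O)[O:3][CH2:2]1`

Let us read the ring as drawn: an acetyl group sits on C8, a methyl group sits on C7, C7 is bonded to the carbonyl carbon C5 of the lactone, and O3 links C5 to the methylene carbon C2. Here is the step: `CC(=O)[C:8]1=[CH:4][C@H:7](C)[C:5](=O)[O:3][CH2:2]1>>CC(=O)[C:8](/[CH:4]=[CH:7]/C)=[CH2:2].O=[C:5]=[O:3]`. The ring has six atoms and holds one double bond. That double bond joins C8 to C4, so the acetyl group stands directly on it. On the right we find an open chain with the acetyl group still on C8 and the methyl group still on C7, and beside it carbon dioxide.

The drawing tells us that C7-C5 breaks and that C2-O3 breaks. C4-C8 drops to a single bond. C7-C4 rises to a double bond, and so do C8-C2 and O3-C5. The step drawn here, read from left to right, is a retro-hetero-Diels-Alder loss of carbon dioxide from a 3,6-dihydro-2-pyranone to a diene.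

What can we say from the structures alone? The forecaster reasoned that the methyl group and the acetyl group should ease the way into the developing conjugated system. It reasoned that part of that benefit would already be present in the reactant. It also argued that two sigma bonds must stretch before the new pi bonds appear, and that this should keep the climb a hard one. For the far end of the step, the forecaster reasoned that two sigma bonds would be traded for two pi bonds. It thought that the strong second carbonyl of carbon dioxide and the conjugation of the diene with the ketone should tip the balance toward the products.

Now we need a common footing. Energies are given in electronic energy at ωB97M-V/def2-TZVP//B3LYP-D3(BJ)/def2-SVP in the gas phase, unless something else is named, and a barrier is counted from the reactant at its lowest located minimum. How high is the saddle point, then? The calculation finds a 44.4 kcal/mol barrier in electronic energy above the reactant at its lowest located minimum at ωB97M-V/def2-TZVP//B3LYP-D3(BJ)/def2-SVP in the gas phase. The blind forecast of 38.0 kcal/mol for the barrier in electronic energy above the reactant at its lowest located minimum at ωB97M-V/def2-TZVP//B3LYP-D3(BJ)/def2-SVP in the gas phase was 6.4 kcal/mol too low.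

From where else can we count? The path has its own minimum at the reactant end, and from there we have a 42.1 kcal/mol barrier in electronic energy above the minimum at the reactant end of the path at ωB97M-V/def2-TZVP//B3LYP-D3(BJ)/def2-SVP in the gas phase.

Next we keep the structures and change the method. On the geometries optimised at B3LYP-D3(BJ)/def2-SVP, the saddle point's and those of the minima on both sides, the barrier in electronic energy above the reactant at its lowest located minimum in the gas phase comes to 38.9 kcal/mol at B3LYP-D3(BJ)/def2-SVP, 38.6 kcal/mol at B3LYP/6-31G(d), 41.8 kcal/mol at PBE0-D3(BJ)/def2-TZVP, 46.5 kcal/mol at ωB97X-D/def2-SVP and 44.4 kcal/mol at ωB97M-V/def2-TZVP. Let us take the shifts one at a time. Set against B3LYP-D3(BJ)/def2-SVP, B3LYP/6-31G(d)//B3LYP-D3(BJ)/def2-SVP moves the barrier, counted from the reactant at its lowest located minimum, by 0.3 kcal/mol, which counts as about the same, both in electronic energy in the gas phase. Staying with the same reference, set against B3LYP-D3(BJ)/def2-SVP, PBE0-D3(BJ)/def2-TZVP//B3LYP-D3(BJ)/def2-SVP raises the barrier, counted from the reactant at its lowest located minimum, by 2.9 kcal/mol, both in electronic energy in the gas phase. The third comparison is this one: set against B3LYP-D3(BJ)/def2-SVP, ωB97X-D/def2-SVP//B3LYP-D3(BJ)/def2-SVP raises the barrier, counted from the reactant at its lowest located minimum, by 7.6 kcal/mol, both in electronic energy in the gas phase.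

Where does the step lead? The path ends with a reaction energy in electronic energy between the minima at the two ends of the path at ωB97M-V/def2-TZVP//B3LYP-D3(BJ)/def2-SVP in the gas phase that comes to -1.7 kcal/mol. The same two minima also have a reaction energy in electronic energy between the minima at the two ends of the path at B3LYP-D3(BJ)/def2-SVP in the gas phase that comes to -2.2 kcal/mol. The two sides, once apart, have a reaction energy in electronic energy between the separate, relaxed molecules of the two sides at ωB97M-V/def2-TZVP//B3LYP-D3(BJ)/def2-SVP in the gas phase that comes to 4.1 kcal/mol. The blind forecast of -6.0 kcal/mol for the reaction energy in electronic energy between the separate, relaxed molecules of the two sides at ωB97M-V/def2-TZVP//B3LYP-D3(BJ)/def2-SVP in the gas phase was 10.1 kcal/mol too low.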